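On the left of `C[NH:7]N.C[CH2:8][C:5](=O)O>>C[CH3:8].C[N:7](N)[C:5](=O)O` stand two molecules, and the groups at their reacting atoms can be read from the drawing: N7 of methylhydrazine bears a methyl group, an amino group and H7, and C5 of propanoic acid is the carboxyl carbon, with a carbonyl oxygen and a hydroxyl group, joined to C8, a methylene carbon that bears a methyl group. This step is classed by the bonds that change in it: a carbon-hydrogen bond forms, a carbon-nitrogen bond forms, a carbon-carbon bond breaks and a hydrogen-nitrogen bond breaks; the other members are steps that start from two molecules, taken from a public data set and computed anew, that share this pattern. Membership goes by the changing bonds and by which of them share an atom, not by what else the molecules bear; the largest member has 10 non-hydrogen atoms. Methylhydrazine has two nitrogens joined to one another; the one that reacts is the methylated nitrogen, N7, and H7 is the single hydrogen on it. In propanoic acid the reacting bond is the one that ties the carboxyl carbon to the ethyl chain. Two bonds break: N7-H7 breaks in methylhydrazine, and C8-C5 breaks in propanoic acid. Two bonds form: C8-H7 forms between the methylene carbon and the hydrogen, and C5-N7 forms between the carboxyl carbon and the nitrogen. At the saddle point the reacting atoms N7, H7, C8 and C5 form a ring of four atoms. The products are ethane, in which C8 now bears the former H7 in place of the carboxyl carbon, and a carbamic acid, in which N7 now bears C5 beside its methyl and amino groups. Gas phase, electronic energies, barriers from the separated molecules; the geometries come from B3LYP-D3(BJ)/def2-SVP. From B3LYP-D3(BJ)/def2-SVP to ωB97M-V/def2-TZVP this step's barrier goes from 65.5 kcal/mol to 72.8 kcal/mol: by +7.3 kcal/mol. In its class, 90 steps computed alike, the same change comes to +7.3 kcal/mol in the median and to between +3.6 kcal/mol and +8.7 kcal/mol in eight of ten: this step lies inside that span. For a next step computed alike expect the barrier at ωB97M-V/def2-TZVP within 3.7 kcal/mol of its barrier at B3LYP-D3(BJ)/def2-SVP plus the class's median: the sum lay that near in eight of ten or more of the steps counted. With nothing added this step's barriers at B3LYP-D3(BJ)/def2-SVP and at ωB97M-V/def2-TZVP lie 7.3 kcal/mol apart; the class's median added gives a sum of 72.8 kcal/mol, 0.0 kcal/mol away: within the allowance. This step is one of the 90 steps counted.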